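How far does the barrier of the step below differ from level to level when its geometries are held fixed?

As drawn in `CC(C)(C)[CH:3]=[C:8]=O.O=[C:2]=[CH:9]F>>CC(C)(C)[C@@H:3]1[C:8](=O)[C@@H:9](F)[C:2]1=O`, a tert-butyl group sits on C3 and a fluorine on C9, and each of these carbons is doubly bonded to a carbon that bears a doubly bonded oxygen, C8 and C2. Bonds C3-C2 and C8-C9 form. C3-C8 drops to a single bond, and so does C9-C2. The drawn product holds a ring of four carbons, with a carbonyl group at C8 and at C2. As drawn, from left to right, this step is a [2+2] cycloaddition of two ketenes to a cyclobutane-1,3-dione.

The saddle point and the minima on both sides were optimised at B3LYP-D3(BJ)/def2-SVP, and every other level is a single point on those geometries. What does each level do to the barrier, and what barrier stands at each? Barriers are counted from the separated molecules; unless something else is named they are given in electronic energy, in the gas phase, at B3LYP-D3(BJ)/def2-SVP.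

Two levels on one other basis set come first. Set against B3LYP-D3(BJ)/def2-SVP, B3LYP/6-31G(d)//B3LYP-D3(BJ)/def2-SVP raises the barrier, counted from the separated molecules, by 5.4 kcal/mol, both in electronic energy in the gas phase (this shift includes the effect of dropping the dispersion correction). Set against B3LYP-D3(BJ)/def2-SVP, B3LYP-D3(BJ)/6-31G(d)//B3LYP-D3(BJ)/def2-SVP lowers the barrier, counted from the separated molecules, by 1.1 kcal/mol, both in electronic energy in the gas phase. A level on the geometry's own basis set is next. Set against B3LYP-D3(BJ)/def2-SVP, PBE0-D3(BJ)/def2-SVP//B3LYP-D3(BJ)/def2-SVP lowers the barrier, counted from the separated molecules, by 2.2 kcal/mol, both in electronic energy in the gas phase. Two further levels, each with a basis set of its own, close the series. Set against B3LYP-D3(BJ)/def2-SVP, ωB97M-V/def2-TZVP//B3LYP-D3(BJ)/def2-SVP raises the barrier, counted from the separated molecules, by 4.3 kcal/mol, both in electronic energy in the gas phase. Set against B3LYP-D3(BJ)/def2-SVP, ωB97X-D/6-311+G(d,p)//B3LYP-D3(BJ)/def2-SVP raises the barrier, counted from the separated molecules, by 3.0 kcal/mol, both in electronic energy in the gas phase.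

Now the barriers themselves, in the same sequence. The reference is a 2.9 kcal/mol barrier in electronic energy above the separated molecules at B3LYP-D3(BJ)/def2-SVP in the gas phase. The first level of the series gives an 8.3 kcal/mol barrier in electronic energy above the separated molecules at B3LYP/6-31G(d)//B3LYP-D3(BJ)/def2-SVP in the gas phase. The next level carries a 1.8 kcal/mol barrier in electronic energy above the separated molecules at B3LYP-D3(BJ)/6-31G(d)//B3LYP-D3(BJ)/def2-SVP in the gas phase and a 7.9 kcal/mol barrier in electronic energy above the complex of the two partners at B3LYP-D3(BJ)/6-31G(d)//B3LYP-D3(BJ)/def2-SVP in the gas phase. The level on the geometry's own basis set then carries a 0.7 kcal/mol barrier in electronic energy above the separated molecules at PBE0-D3(BJ)/def2-SVP//B3LYP-D3(BJ)/def2-SVP in the gas phase and a 5.9 kcal/mol barrier in electronic energy above the complex of the two partners at PBE0-D3(BJ)/def2-SVP//B3LYP-D3(BJ)/def2-SVP in the gas phase. The depth of the complex is no sharp number here: in a double-zeta basis close partners borrow each other's basis functions, and that lowers both the complex and the transition state by a few kcal/mol against the separated molecules.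

Two levels remain. One of them gives a 7.2 kcal/mol barrier in electronic energy above the separated molecules at ωB97M-V/def2-TZVP//B3LYP-D3(BJ)/def2-SVP in the gas phase. The other gives a 5.9 kcal/mol barrier in electronic energy above the separated molecules at ωB97X-D/6-311+G(d,p)//B3LYP-D3(BJ)/def2-SVP in the gas phase.

Now the reaction energies, taken in the same sequence. The reference is a -38.3 kcal/mol reaction energy in electronic energy between the separate, relaxed molecules of the two sides at B3LYP-D3(BJ)/def2-SVP in the gas phase. The first two levels of the series give a -33.7 kcal/mol reaction energy in electronic energy between the separate, relaxed molecules of the two sides at B3LYP/6-31G(d)//B3LYP-D3(BJ)/def2-SVP in the gas phase and a -39.9 kcal/mol reaction energy in electronic energy between the separate, relaxed molecules of the two sides at B3LYP-D3(BJ)/6-31G(d)//B3LYP-D3(BJ)/def2-SVP in the gas phase. Next comes a -46.2 kcal/mol reaction energy in electronic energy between the separate, relaxed molecules of the two sides at PBE0-D3(BJ)/def2-SVP//B3LYP-D3(BJ)/def2-SVP in the gas phase. The last two levels give a -37.8 kcal/mol reaction energy in electronic energy between the separate, relaxed molecules of the two sides at ωB97M-V/def2-TZVP//B3LYP-D3(BJ)/def2-SVP in the gas phase and a -39.8 kcal/mol reaction energy in electronic energy between the separate, relaxed molecules of the two sides at ωB97X-D/6-311+G(d,p)//B3LYP-D3(BJ)/def2-SVP in the gas phase.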